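Let us put the two reactants on the board, `C=[CH:1]C` and `C[C:6](=O)[N:7](O)O`, and beside them the products `C=[C:1](C)[C:6](C)=O` and `O[NH:7]O`. The forecaster thought at once of a four-centre exchange of sigma bonds between closed-shell molecules. It reasoned that such an exchange would have poor orbital assistance, and that the barrier should therefore be high.

Before we go on with that reasoning, we read the drawing ourselves. C1 is the inner carbon of the alkene; it carries a methyl group and H1. C6 is the carbonyl carbon of the acetyl group, and it is bonded to N7, which carries two hydroxyl groups. Between the reactants and the products, C1-H1 breaks and N7-C6 breaks. In exchange, C6-C1 forms and N7-H1 forms. The four reacting atoms make a ring of four at the transition state.

Now the rest of the forecast. The forecaster argued that the bond from the alkene carbon to hydrogen would be strong and not acidic, and that this should push the barrier up. It reasoned that two things should pull it down again. The forecaster thought that the two hydroxyl groups on nitrogen would weaken the bond to the acyl carbon and make the nitrogen group a fair leaving group. The forecaster also pictured the alkene's pi electrons attacking an electrophilic acyl carbon. Weighing these, it expected a barrier that would be high all the same.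

On geometry, the forecaster expected N7-C6 to be substantially cleaved at the transition state. It reasoned that the nitrogen would have to swing away from the carbonyl carbon in order to reach H1. For the hydrogen, the forecaster expected a transfer only partly done, with N7-H1 stretched beyond its length in the product. Heavy-atom cleavage advanced, hydrogen transfer partial, an energy balance it expected to be close to even: from these the forecaster judged that the transition state would be central.

Bond orders (Wiberg, IAO basis) and IAO charges are ours, at B3LYP-D3(BJ)/def2-SVP on the geometries of the RGD1 data set. The saddle point and the energies are that set's own: electronic energies at B3LYP-D3/TZVP in the gas phase, each side as the set optimised it, each molecule on its own. The set assigned the saddle point to this reaction with a trained classifier, and it reports no path followed from it at a DFT level.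

We begin with the leaving nitrogen. The optimised saddle point has N7-C6 measuring 1.64 Å at the transition state, and N7-C6 with a bond order of 0.72. On this distance, the forecast of 2.30 Å for N7-C6 is 0.66 Å longer than the calculated value.

The next question is where the hydrogen sits between its two partners. On the carbon side we find C1-H1 measuring 1.41 Å, and on the nitrogen side N7-H1 measuring 1.28 Å. The forecast of 1.45 Å for N7-H1 is 0.17 Å longer than the calculated value.

The fourth edge of the ring is the new carbon-carbon bond. The geometry shows C6-C1 measuring 1.98 Å. In terms of bond orders, the bond order of C6-C1 at the transition state, 0.46, and that of N7-H1, 0.45, are about the same. For the two breaking bonds, the bond order of C1-H1 at the transition state, 0.36, is smaller than that of N7-C6, 0.72.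

How far has each bond come as a share of its own change? For the forming pair, C6-C1 has made 46% of its change in bond order at the transition state, and N7-H1 has made 50% of its change in bond order. For the breaking pair, C1-H1 has made 62% of its change in bond order, and N7-C6 has made 41% of its change in bond order. Setting those two side by side, C1-H1 is further along than N7-C6 at the transition state. Over the whole ring, the four forming and breaking bonds have made 50% of their change in bond order on average at the transition state. As to the look of the transition state, the blind forecast that the transition state would be central holds: the saddle point is central.

That leaves the energies. The balance between the two sides is a 3.0 kcal/mol reaction energy. For the back reaction there is a reverse barrier above the separate products that comes to 57.0 kcal/mol. In the forward direction the calculation finds a barrier of 60.0 kcal/mol above the separate reactants. Against that height, the blind forecast of 70.0 kcal/mol for the barrier lies 10.0 kcal/mol over the calculated value.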